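How do the bonds change in `COC(OC)[C:8]1=[CH:1][C:7](=O)[C:2]1(C)C>>COC(OC)[C:8]([CH:1]=[C:7]=O)=[C:2](C)C`, and how much does the barrier depend on the level of theory?

Start with the bonds. C7-C2 breaks, and nothing forms between atoms that were apart. In the same step, C7-C1 rises to a double bond and C8-C2 rises to a double bond, while C1-C8 drops to a single bond. The ring as drawn has four atoms, and the break leaves an open chain. C2 carries its two methyl groups, C7 its oxygen, and C8 the carbon with the two methoxy groups; all of these stay where they are. As drawn, from left to right, this step is an electrocyclic ring opening of a cyclobutenone to a vinylketene.

The saddle point and the minima on both sides were optimised at B3LYP-D3(BJ)/def2-SVP. Every other level in this answer is a single point on those geometries. So there are three things to ask. What barrier does each level give for this saddle point? What reaction energy goes with it? And how far does each barrier stand from the one at the geometry's own level?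

One convention comes before the numbers: unless something else is named, an energy here is an electronic energy at B3LYP-D3(BJ)/def2-SVP in the gas phase, and a barrier is counted from the reactant at its lowest located minimum. Take the geometry's own level to begin with, where the calculation finds a barrier of 27.6 kcal/mol in electronic energy above the reactant at its lowest located minimum at B3LYP-D3(BJ)/def2-SVP in the gas phase. Leaving the dispersion term off gives a barrier of 28.4 kcal/mol in electronic energy above the reactant at its lowest located minimum at B3LYP/def2-SVP//B3LYP-D3(BJ)/def2-SVP in the gas phase. Keeping the dispersion term and changing the basis set leads to a barrier of 27.7 kcal/mol in electronic energy above the reactant at its lowest located minimum at B3LYP-D3(BJ)/6-31G(d)//B3LYP-D3(BJ)/def2-SVP in the gas phase. The last level changes both functional and basis set, and there the saddle point comes with a barrier of 32.8 kcal/mol in electronic energy above the reactant at its lowest located minimum at ωB97X-D/6-311+G(d,p)//B3LYP-D3(BJ)/def2-SVP in the gas phase.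

Now the two ends of the step, `COC(OC)C1=CC(=O)C1(C)C` and `COC(OC)C(C=C=O)=C(C)C`. The geometry's own level assigns them a -3.1 kcal/mol reaction energy in electronic energy between the separate, relaxed molecules of the two sides at B3LYP-D3(BJ)/def2-SVP in the gas phase. With the dispersion term left off, the step has a -3.0 kcal/mol reaction energy in electronic energy between the separate, relaxed molecules of the two sides at B3LYP/def2-SVP//B3LYP-D3(BJ)/def2-SVP in the gas phase. Changing the basis set gives a -1.9 kcal/mol reaction energy in electronic energy between the separate, relaxed molecules of the two sides at B3LYP-D3(BJ)/6-31G(d)//B3LYP-D3(BJ)/def2-SVP in the gas phase. The last level gives a 2.5 kcal/mol reaction energy in electronic energy between the separate, relaxed molecules of the two sides at ωB97X-D/6-311+G(d,p)//B3LYP-D3(BJ)/def2-SVP in the gas phase.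

That leaves the third question, taken in the same order. For the dispersion term, at B3LYP-D3(BJ)/def2-SVP, in electronic energy, the D3(BJ) dispersion term moves the barrier, counted from the reactant at its lowest located minimum, by 0.8 kcal/mol, which counts as about the same. For the basis set, going from B3LYP-D3(BJ)/def2-SVP to B3LYP-D3(BJ)/6-31G(d)//B3LYP-D3(BJ)/def2-SVP, in electronic energy in the gas phase, moves the barrier, counted from the reactant at its lowest located minimum, by 0.1 kcal/mol, which counts as about the same. For the last level, going from B3LYP-D3(BJ)/def2-SVP to ωB97X-D/6-311+G(d,p)//B3LYP-D3(BJ)/def2-SVP, in electronic energy in the gas phase, raises the barrier, counted from the reactant at its lowest located minimum, by 5.2 kcal/mol.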